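`C[C:5]1=[CH:3][NH:4][C:8](=O)[CH2:2]1`

The two reactions differ in one group: C5 bears a methyl group in `C[C:5]1=[CH:3][NH:4][C:8](=O)[CH2:2]1` and a hydrogen atom in `O=[C:8]1[CH2:2][CH:5]=[CH:3][NH:4]1`. Everything else in the five-membered ring is common to both, namely the amide nitrogen N4, the carbonyl carbon C8, the methylene carbon C2 and the ring double bond C5-C3. The step itself is also common. H2 leaves C2 and moves to the neighbouring carbon C5, as written for the methyl member in `C[C:5]1=[CH:3][NH:4][C:8](=O)[CH2:2]1>>C[C@@H:5]1[CH:3]=[NH+:4][C:8]([O-])=[CH:2]1`. C2-H2 breaks and C5-H2 forms, and the three atoms C2, H2 and C5 make up the ring of the transition state. The product is drawn with a positive formal charge on N4 and a negative one on the oxygen atom attached to C8.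

The varied group therefore sits directly on an atom that receives a new bond. This raises several questions. How high is the barrier to such a shift, and what does the methyl group do to it? How long are the two bonds to H2 at each saddle point, and how far has each come? Where does the step end in energy for each member?

On the energies, barriers are counted from the minimum at the reactant end of the path; unless something else is named they are given in electronic energy, in the gas phase, at ωB97M-V/def2-TZVP//B3LYP-D3(BJ)/def2-SVP. At this level of theory, the barrier for the hydrogen member, 54.0 kcal/mol, and that for the methyl member, 54.6 kcal/mol, are about the same. The calculation gives that the barrier of the methyl member and that of the hydrogen member lie 0.6 kcal/mol apart, which counts as about the same.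

C5 carries the change. C5-H2 is the bond to ask about at the outset, and C2-H2 is its partner. For the methyl member the calculation gives that C5-H2 at the transition state of the methyl member, 1.20 Å, is shorter than C2-H2, 1.49 Å. For the hydrogen member it gives that C2-H2 at the transition state of the hydrogen member, 1.49 Å, is longer than C5-H2, 1.20 Å.

Distances say only part of what a bond has done, and bond orders add the rest; bond orders are Wiberg bond orders in the IAO basis, at B3LYP-D3(BJ)/def2-SVP. By this count, the two forming and breaking bonds have made 68% of their change in bond order on average at the transition state of the methyl member. In the other reaction, C2-H2 and C5-H2 are about equally far along at the transition state of the hydrogen member. Set side by side at this level, the two members are about the same in the C5-H2 distance, the C2-H2 distance, the mean share of their change in bond order that the two forming and breaking bonds have made and the synchronicity, all at the transition state. As for the place of the saddle point along the path, the transition state is late in both members.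

What remains is the end of the step, where the product of one reaction holds the methyl group on the carbon that has taken up H2. According to the calculation, the reaction energy in electronic energy between the minima at the two ends of the path at ωB97M-V/def2-TZVP//B3LYP-D3(BJ)/def2-SVP in the gas phase for the methyl member, 37.7 kcal/mol, is higher than that for the hydrogen member, 35.4 kcal/mol.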